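In `C/[CH:5]=[CH:2]\O.N=[C:1]=[O:9]>>[H]/N=[C:1]1/[O:9][CH:2](O)[CH:5]1C`, what has to become of C5-C1, C2-O9, C2-C5 and C1-O9? The class of this step gathers steps that start from two molecules, drawn from a public data set and recomputed at one level, in each of which, as here, a carbon-carbon bond forms, a carbon-oxygen bond forms, a carbon-carbon double bond becomes a single bond and a carbon-oxygen double bond becomes a single bond. Membership goes by the changing bonds and by which of them share an atom, not by what else the molecules bear; the largest member has 10 non-hydrogen atoms. What is the molecule on the left? You are looking at an enol, a chain of three carbons: C5 and C2 share the double bond, C5 carries a methyl group and a hydrogen, and C2 carries a hydroxyl group and a hydrogen. And its partner? That is isocyanic acid, in which C1 stands between two double bonds, one to O9 and one to a nitrogen that bears a hydrogen. Which atoms have to meet? C5-C1 forms between the methyl-bearing carbon of the enol and the carbon of its partner, and C2-O9 forms between the hydroxyl-bearing carbon and the oxygen of that partner. In the same step, C2-C5 drops to a single bond and C1-O9 drops to a single bond. What do you hold in the product? You hold a new four-membered ring with one oxygen in it. C1 now bears the nitrogen outside the ring, C2 bears the hydroxyl group, and C5 bears the methyl group. One level throughout, B3LYP-D3(BJ)/def2-SVP, gas phase, geometries and harmonic frequencies included; in this class two molecules meet at the saddle point; each barrier is taken from the separated molecules. Vibrations keep half a quantum each even at absolute zero: the zero-point energy; its change on the way to the saddle point goes into the barrier. With zero-point energy the barrier of this step reads 40.2 kcal/mol, in electronic energy 38.1 kcal/mol: they differ by the correction, +2.1 kcal/mol. 181 steps counted for the class: a median correction of +1.0 kcal/mol, four in five between +0.1 kcal/mol and +2.0 kcal/mol; this step's correction lies over that range. The rule to carry over: electronic barrier plus 1.0 kcal/mol gives the barrier with zero-point energy, within 1.0 kcal/mol for at least four in five counted steps. Checked on this step itself: 39.1 kcal/mol from the rule, 40.2 kcal/mol from the calculation, a distance of 1.1 kcal/mol, outside the margin.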